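Look at the reacting atoms before anything else, and take the reaction as drawn: `[CH:2]#[N+:4][CH2-:9].CC(=O)OCC[C:6]#[CH:1]>>CC(=O)OCC[C:6]1=[CH:1][CH2:9][N:4]=[CH:2]1`. What sits on them? C2 carries one hydrogen and is tied to N4, and N4 is tied to the methylene end C9. In the other partner, C1 is the terminal alkyne carbon with one hydrogen. C6 carries a two-carbon chain that ends in an ester group.

The step drawn here, read from left to right, is a 1,3-dipolar cycloaddition of a nitrile ylide to an alkyne.

Which bonds must form? Two bonds form: C2-C6 and C9-C1. C6-C1 drops to a double bond, and so does C2-N4. The product has a five-membered ring.

What would you forecast from this alone? The forecaster reasoned that the carbanion end C9 is high in energy and poorly stabilized. It thought the ester group too distant from C6 to change the electronics of the alkyne. It expected the chain on C6 to raise the barrier slightly. The forecaster judged that the two linear partners should need only a small distortion. The forecaster expected a low barrier. For the reaction energy, the forecaster reasoned that two strong sigma bonds replace two pi bonds. It expected a strongly negative value because one of those pi bonds belonged to a high-energy ylide.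

How high is the barrier, then? Unless something else is named, an energy here is an electronic energy at ωB97M-V/def2-TZVP on geometries from B3LYP-D3(BJ)/def2-SVP in the gas phase, and a barrier is counted from the separated molecules. The climb to the saddle point comes out as a barrier of 9.1 kcal/mol in electronic energy above the separated molecules at ωB97M-V/def2-TZVP//B3LYP-D3(BJ)/def2-SVP in the gas phase. The blind forecast of 9.0 kcal/mol for the barrier in electronic energy above the separated molecules at ωB97M-V/def2-TZVP//B3LYP-D3(BJ)/def2-SVP in the gas phase was 0.1 kcal/mol too low, which counts as a hit.

But where do you start counting? The two partners can also sit together as a complex, the minimum at the reactant end of the path. Start from that minimum and you get a barrier of 13.3 kcal/mol in electronic energy above the complex of the two partners at ωB97M-V/def2-TZVP//B3LYP-D3(BJ)/def2-SVP in the gas phase. And how far apart do the two zeros lie? Counted from the complex of the two partners the barrier in electronic energy at B3LYP-D3(BJ)/def2-SVP in the gas phase is 5.8 kcal/mol higher than counted from the separated molecules. The depth of the complex is no sharp number here: in a double-zeta basis close partners borrow each other's basis functions, and that lowers both the complex and the transition state by a few kcal/mol against the separated molecules.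

Now keep the geometries and change the method. On the geometries optimised at B3LYP-D3(BJ)/def2-SVP, the saddle point's and those of the minima on both sides, the barrier in electronic energy above the separated molecules in the gas phase comes to 6.9 kcal/mol at B3LYP-D3(BJ)/def2-SVP, 5.5 kcal/mol at B3LYP-D3(BJ)/6-31G(d), 7.5 kcal/mol at M06-2X/6-31G(d) and 9.1 kcal/mol at ωB97M-V/def2-TZVP. What shift does each change bring? In electronic energy in the gas phase, the change from B3LYP-D3(BJ)/def2-SVP to B3LYP-D3(BJ)/6-31G(d)//B3LYP-D3(BJ)/def2-SVP lowers the barrier, counted from the separated molecules, by 1.4 kcal/mol. In electronic energy in the gas phase, the change from B3LYP-D3(BJ)/def2-SVP to M06-2X/6-31G(d)//B3LYP-D3(BJ)/def2-SVP moves the barrier, counted from the separated molecules, by 0.6 kcal/mol, which counts as about the same.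

Where does the step lead? The calculation arrives at a -94.8 kcal/mol reaction energy in electronic energy between the separate, relaxed molecules of the two sides at ωB97M-V/def2-TZVP//B3LYP-D3(BJ)/def2-SVP in the gas phase. The blind forecast of -70.0 kcal/mol for the reaction energy in electronic energy between the separate, relaxed molecules of the two sides at ωB97M-V/def2-TZVP//B3LYP-D3(BJ)/def2-SVP in the gas phase was 24.8 kcal/mol too high. The path has a -90.6 kcal/mol reaction energy in electronic energy between the minima at the two ends of the path at ωB97M-V/def2-TZVP//B3LYP-D3(BJ)/def2-SVP in the gas phase. It also has a -86.7 kcal/mol reaction energy in electronic energy between the minima at the two ends of the path at B3LYP-D3(BJ)/def2-SVP in the gas phase.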